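A student asks: what changes in the step below, and how high is the barrier?

Take the drawing first: `C[NH:9][CH2:5][C:4](N)(N)[N:8](C)N>>C[NH:9][C:4](N)(N)[CH2:5][N:8](C)N`. On the left, C4 carries two amino groups and also N8. N8 bears a methyl group and an amino group of its own, so its neighbour is another nitrogen. Next to C4 sits C5, a methylene carbon with two hydrogens, and C5 carries N9, which bears one hydrogen and a methyl group. Now look at the right-hand side. C4 still has its two amino groups, C5 is still a methylene carbon, and the two carbons stay joined. The two nitrogens have swapped carbons: N9 now stands on C4 and N8 stands on C5.

Comparing the two sides gives the list of changes. C4-N8 breaks and C5-N9 breaks. C4-N9 forms and C5-N8 forms. That makes two bonds broken and two formed within one step, and the reacting atoms C4, C5, N8 and N9 form a ring of four atoms at the transition state.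

Before any numbers, let me tell you what a forecaster would expect from these structures alone. The forecaster reasoned that the exchange would be costly by nature, with both nitrogens bridging the two carbons through poorly overlapping orbitals. The forecaster thought that C4 could release N8 cheaply. It reasoned that the positive character left on C4 would spread over the lone pairs of the two amino groups. C5 should have no such help, and its bond to N9 should cling on longest. The forecaster expected C4-N8 to stretch at the start of the path, and it expected C5-N9 to break only afterwards as N8 closed onto C5. In the forecaster's view the path would therefore run in two stages. The forecaster judged the position of the transition state central, and it pictured a bridged arrangement fully developed there. It argued that the amino groups on C4 would ease the cost of the first stage, yet it expected the nitrogen bridge and the unassisted methylene end to keep the exchange costly.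

Now we walk the path with the calculation in hand. Two conventions come along. What follows is electronic energy at B3LYP-D3(BJ)/def2-SVP in the gas phase wherever nothing else is named, with each barrier counted from the minimum at the reactant end of the path. Bond orders are Wiberg bond orders in the IAO basis.

Where do the two nitrogens stand relative to the two carbons on the way up? At 24% of the stretch of the path in which the bonds change the electronic energy at B3LYP-D3(BJ)/def2-SVP in the gas phase is 34.5 kcal/mol above the minimum at the reactant end of the path, with C4-N9 at 2.50 Å (bond order 0.04), C5-N8 at 2.66 Å (0.01), C4-N8 at 2.21 Å (0.42), C5-N9 at 1.45 Å (1.00). Take those four distances one bond at a time, and hold each against the list of bonds that break and form.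

Turning to the sequence of the two breaking bonds, the blind forecast that C4-N8 would change before C5-N9 along the path holds: along the path C4-N8 changes before C5-N9. C4-N8 reaches half of its change at 21% of the stretch of the path in which the bonds change, and C5-N9 reaches half of its change at 59% of that stretch.

Where on this stretch does the highest point come? The transition state lies at 62% of that stretch. As for how that place is classed, the blind forecast that the transition state would be central holds: judged by how far the bond changes have come, the transition state is central. And what do the changing bonds look like up there? At 62% of the stretch of the path in which the bonds change the electronic energy at B3LYP-D3(BJ)/def2-SVP in the gas phase is 77.6 kcal/mol above the minimum at the reactant end of the path, with C4-N9 at 2.32 Å (bond order 0.18), C5-N8 at 2.03 Å (0.41), C4-N8 at 2.47 Å (0.03), C5-N9 at 1.97 Å (0.43).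

How much energy does that point cost? The calculation gives a barrier in electronic energy above the minimum at the reactant end of the path at B3LYP-D3(BJ)/def2-SVP in the gas phase that comes to 77.6 kcal/mol. Beside it stands a barrier in electronic energy above the minimum at the reactant end of the path at ωB97M-V/def2-TZVP//B3LYP-D3(BJ)/def2-SVP in the gas phase that comes to 85.5 kcal/mol. On the height, the blind forecast of 48.0 kcal/mol for the barrier in electronic energy above the minimum at the reactant end of the path at B3LYP-D3(BJ)/def2-SVP in the gas phase came out 29.6 kcal/mol too low.

The remaining question is the shape of the path. The blind forecast that the path would run in two stages does not hold: the path has a single stage.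

Now watch C4-N9 and C5-N8, the two bonds that form. Along the path C4-N8 changes before C5-N8, and along the path C4-N9 lags behind C4-N8. And how do the changing bonds stand near the close of the stretch? At 98% of the stretch of the path in which the bonds change the electronic energy at B3LYP-D3(BJ)/def2-SVP in the gas phase is 20.8 kcal/mol above the minimum at the reactant end of the path, with C4-N9 at 1.75 Å (bond order 0.78), C5-N8 at 1.45 Å (0.98), C4-N8 at 2.55 Å (0.01), C5-N9 at 2.37 Å (0.02). The point at 98% of that stretch is not the path's end: its energy stands 26.3 kcal/mol above the minimum at the product end of the path. The step has a reaction energy of -5.5 kcal/mol in electronic energy between the minima at the two ends of the path at B3LYP-D3(BJ)/def2-SVP in the gas phase.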